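`C[N+:9](C)([O-:7])[CH2:4]/[CH:1]=[CH:2]/c1ccncc1>>C[N:9](C)[O:7][C@H:2](c1ccncc1)[CH:1]=[CH2:4]`

`CC(C)(C)/[CH:2]=[CH:1]/[CH2:4][N+:9](C)(C)[O-:7]>>CC(C)(C)[C@H:2]([CH:1]=[CH2:4])[O:7][N:9](C)C`

Read from left to right, both reactions drawn here are of one class: each is a [2,3]-Meisenheimer rearrangement of an allylic amine oxide.

The same core reacts in the 4-pyridyl member and the tert-butyl member: an allylic amine oxide in which N9 bears two methyl groups, the oxide oxygen O7 and the methylene carbon C4, with a formal positive charge on N9 and a formal negative charge on O7. C4 is joined to C1, and C1 carries a double bond to C2. In both reactions C2-O7 forms and C4-N9 breaks, in the same step in which C1-C4 rises to a double bond and C2-C1 drops to a single bond. N9 and O7 stay bonded to each other. The one group that differs sits directly on C2, the atom that gains the bond to O7. In the 4-pyridyl member that group is a pyridine ring attached through the carbon opposite its ring nitrogen; in the tert-butyl member it is a quaternary carbon bearing three methyl groups. Each product is a neutral hydroxylamine ether, in which the dimethylamino nitrogen N9 is bonded to O7, O7 to C2, and C2 to the varied group, a hydrogen and C1. C1 and C4 make up a terminal vinyl group on C2, and C2 is drawn as a stereocentre with one configuration.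

Each structure is the one optimised at B3LYP-D3(BJ)/def2-SVP, whatever the level of its energy; the zero of both barriers is the reactant at its lowest located minimum; which barrier is the lower is said only for gaps over 1.0 kcal/mol; all barriers here are electronic energies in the gas phase.

At B3LYP/def2-SVP, the 4-pyridyl member has a barrier of 9.9 kcal/mol and the tert-butyl member one of 11.7 kcal/mol, a gap of 1.8 kcal/mol with the 4-pyridyl member as the lower.

The 4-pyridyl member's barrier stands at 9.0 kcal/mol and the tert-butyl member's at 9.6 kcal/mol at B3LYP-D3(BJ)/def2-SVP, a gap of 0.6 kcal/mol: too close to call.

Set against B3LYP/def2-SVP, B3LYP-D3(BJ)/def2-SVP moves the 4-pyridyl member's barrier by -0.9 kcal/mol and the tert-butyl member's by -2.1 kcal/mol: the gap (the tert-butyl member's barrier less the 4-pyridyl member's) goes from +1.8 kcal/mol to +0.6 kcal/mol and so moves by 1.2 kcal/mol.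

Across 68 counted pairs of 48 reactions in this class, barriers move by 0.7 kcal/mol in the median, gaps by 0.4 kcal/mol, each taken without its sign; in eight of ten pairs the gap moves by 0.6 kcal/mol at most; of the 39 pairs whose gap is called at B3LYP/def2-SVP, the order at B3LYP-D3(BJ)/def2-SVP is the same in 33, the reverse in none and too close to call in 6; this pair is one of those counted.

Turning to a further pair of the class, the estimate of the gap at B3LYP-D3(BJ)/def2-SVP is the gap at B3LYP/def2-SVP, to within 0.6 kcal/mol in eight cases of ten; a single barrier moves further, though by less than twice as much: 0.7 kcal/mol in the median against 0.4 kcal/mol; these numbers leave aside how near either level comes to the truth.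

This pair's own move of the gap, 1.2 kcal/mol, lies beyond the 0.6 kcal/mol that covers eight cases of ten; the 4-pyridyl member has the lower barrier at B3LYP/def2-SVP; at B3LYP-D3(BJ)/def2-SVP the two are too close to call.

How often such an estimate holds was counted on some computed cases of the class; for further cases it may hold less often.

The barriers are better taken from ωB97M-V/def2-TZVP, which on the same geometries gives 20.3 kcal/mol for the 4-pyridyl member and 20.6 kcal/mol for the tert-butyl member.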